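The bonds to be made and broken in `C[C:8](=[CH2:9])[CH2:1][O:5][S@:6](C)=O>>C[C:8]([CH2:9][S:6](C)(=O)=[O:5])=[CH2:1]` are C9-S6, which forms, and C1-O5, which breaks. As drawn, from left to right, this step is a [2,3] rearrangement of an allyl sulfinate to an allyl sulfone. In the reactant `[CH2:9]=[C:8](C)[CH2:1][O:5][S@:6](C)=O`, C8 carries a methyl group, a double bond to the terminal methylene C9 and a single bond to the methylene C1. C1 bears O5, which links it to S6, and S6, a stereocentre as drawn, also carries a methyl group and a doubly bonded oxygen. C9-C8 drops to a single bond, C8-C1 rises to a double bond, and O5-S6 rises to a double bond. At the saddle point the reacting atoms form a ring of five atoms. New in the product `[CH2:1]=[C:8](C)[CH2:9][S:6](C)(=O)=[O:5]` are the link from C9 to S6, now a sulfone sulfur with two oxygens, one of them O5, and a terminal methylene at C1. Barriers from the reactant at its lowest located minimum, in electronic energy, in the gas phase, on geometries optimised at B3LYP-D3(BJ)/def2-SVP. From B3LYP/def2-SVP to B3LYP-D3(BJ)/def2-SVP this step's barrier goes from 39.2 kcal/mol to 37.4 kcal/mol: by -1.8 kcal/mol. The median move among 98 steps of its class computed alike is -1.2 kcal/mol; the middle eight tenths reach from -2.2 kcal/mol to +0.3 kcal/mol: this step lies inside that span. A median move of -1.2 kcal/mol is less than the scatter around it: the allowance counts for more than the median; for a next step computed alike, put the B3LYP-D3(BJ)/def2-SVP barrier at the B3LYP/def2-SVP barrier plus the class's median, allowance 1.5 kcal/mol: among the steps counted the allowance covered eight of ten or more. Left as they are, this step's two barriers are 1.8 kcal/mol apart; once the median is added the distance is 0.6 kcal/mol (the sum: 38.0 kcal/mol): within the allowance. This step belongs to the 98 steps counted.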